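`Fc1cccc([C:4]2=[CH:3][CH:5]=[CH:1][CH2:8][S:2]2)c1`

I read the drawing first. A fluorophenyl ring sits on C4. The fluorine stands meta to that link. C4 is bonded to S2, and S2 is bonded to C8, a methylene carbon. On its other side C4 is bonded to C3, then comes C5, then C1, and C1 is bonded to C8. The ring with the sulfur has six atoms.

The reaction as drawn is `Fc1cccc([C:4]2=[CH:3][CH:5]=[CH:1][CH2:8][S:2]2)c1>>Fc1cccc([C:4](/[CH:3]=[CH:5]\[CH:1]=[CH2:8])=[S:2])c1`. As drawn, from left to right, this step is a six-electron ring opening of a 2H-thiopyran, in which the bond from sulfur to the saturated ring carbon breaks, to an open-chain thiocarbonyl compound with a cis middle double bond.

I count the changes. One bond breaks: S2-C8. S2-C4, C8-C1 and C5-C3 each rise to a double bond. C1-C5 and C3-C4 each drop to a single bond. The fluorophenyl ring stays on C4. S2 ends as a thiocarbonyl sulfur, and C8 ends as a methylene end.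

What should happen? The forecaster reasoned that all this would run through a single transition state. It expected no intermediate on the way. The forecaster argued that the thiocarbonyl would be a poor pi bond. It concluded that the open chain should lie well above the ring. The forecaster inferred that such an uphill opening would have its transition state shifted toward the product. That would make it late, with S2-C8 already long and the pi bonds largely reorganized. The forecaster judged that the barrier would be that uphill cost plus an intrinsic pericyclic cost.

I want numbers now. The level is B3LYP-D3(BJ)/def2-SVP in the gas phase, the energies are given in electronic energy and a barrier is counted from the minimum at the reactant end of the path, unless something else is named. The charges are IAO charges and the bond orders are of Wiberg's kind, in the IAO basis.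

I start near the reactant end and watch S2-C8. 4% of the way along the stretch of the path in which the bonds change, the electronic energy at B3LYP-D3(BJ)/def2-SVP in the gas phase lies 8.5 kcal/mol above the minimum at the reactant end of the path; S2-C8 measures 1.97 Å (bond order 0.93).

Where does the transition state lie? 69% of the stretch of the path in which the bonds change lies before the transition state.

How far has the breaking bond come there? The blind forecast that the transition state would be late holds: early or late is judged here by the bond order: the breaking bond has come 75% of its way at the transition state (early under 40%, late over 60%), which makes it late; the place on the way, in per cent of the stretch, is a second measure.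

How high is the climb? The calculation gives a 33.8 kcal/mol barrier in electronic energy above the minimum at the reactant end of the path at ωB97M-V/def2-TZVP//B3LYP-D3(BJ)/def2-SVP in the gas phase. The path I am following has a 26.7 kcal/mol barrier in electronic energy above the minimum at the reactant end of the path at B3LYP-D3(BJ)/def2-SVP in the gas phase. The blind forecast of 28.0 kcal/mol for the barrier in electronic energy above the minimum at the reactant end of the path at B3LYP-D3(BJ)/def2-SVP in the gas phase lies 1.3 kcal/mol over the calculated value and counts as a hit.

Now the course of the changes. The blind forecast that the path would run in one stage holds: along the path the bonds change in one stage.

I stay with S2-C8 and go past the saddle point. 98% of the way along the stretch of the path in which the bonds change, the electronic energy at B3LYP-D3(BJ)/def2-SVP in the gas phase lies 25.1 kcal/mol above the minimum at the reactant end of the path; S2-C8 measures 2.87 Å (bond order 0.12). The path goes on beyond the point at 98% of that stretch: the energy there is still 3.7 kcal/mol above the minimum at the product end of the path. The step carries a reaction energy of 21.4 kcal/mol in electronic energy between the minima at the two ends of the path at B3LYP-D3(BJ)/def2-SVP in the gas phase.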